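Notes on one saddle point, `Clc1ccccc1[N:9]=[N+:2]=[N-:4].FC(F)(F)C[C:7]#[CH:6]>>FC(F)(F)C[c:7]1[n:9](-c2ccccc2Cl)[n:2][n:4][cH:6]1`. N9 carries a benzene ring with a chlorine on the ring carbon next to the point of attachment. C7 is the inner alkyne carbon and bears a methylene group, and that methylene bears the trifluoromethyl group. C6 is the terminal alkyne carbon and bears one hydrogen. N9 and N4 are the two ends of the azide chain, with N2 between them. Two bonds form, N9-C7 and N4-C6, so the ring-bearing nitrogen ends up next to the carbon with the side chain. The product is a five-membered ring of three nitrogens and two carbons.

As drawn, from left to right, this step is a 1,3-dipolar cycloaddition of an azide to an alkyne.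

What I want pinned down: how high is the barrier of this step, and what becomes of that number as the kind of energy changes? Which change of kind moves it, and how far? And where does the path end in energy?

Convention for these notes: unless something else is named, an energy here is an electronic energy at ωB97M-V/def2-TZVP on geometries from B3LYP-D3(BJ)/def2-SVP in the gas phase and a barrier is counted from the separated molecules. On that footing the calculation places the saddle point at a barrier of 17.1 kcal/mol at ωB97M-V/def2-TZVP//B3LYP-D3(BJ)/def2-SVP in the gas phase, in electronic energy, above the separated molecules.

Zero-point energy is the next kind to try, and with it the saddle point stands at a barrier of 17.7 kcal/mol at ωB97M-V/def2-TZVP//B3LYP-D3(BJ)/def2-SVP in the gas phase, in electronic energy with zero-point energy, above the separated molecules. Enthalpy comes next, with a barrier of 17.5 kcal/mol at ωB97M-V/def2-TZVP//B3LYP-D3(BJ)/def2-SVP in the gas phase, in enthalpy, above the separated molecules. Then free energy, where the harmonic treatment of the vibrations yields a barrier of 30.1 kcal/mol at ωB97M-V/def2-TZVP//B3LYP-D3(BJ)/def2-SVP in the gas phase, in free energy (harmonic, 1 atm), above the separated molecules. Written as a shift, the barrier, counted from the separated molecules, rises by 13.0 kcal/mol when free energy (harmonic, 1 atm) takes the place of electronic energy at B3LYP-D3(BJ)/def2-SVP in the gas phase.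

Now the low modes. The treatment after Grimme gives each vibration an entropy between that of a harmonic oscillator and that of a free rotor, closer to the rotor the softer the vibration, and it leaves zero-point energy and enthalpy harmonic. With this treatment the saddle point stands at a barrier of 31.5 kcal/mol at ωB97M-V/def2-TZVP//B3LYP-D3(BJ)/def2-SVP in the gas phase, in free energy (low modes after Grimme, 1 atm), above the separated molecules.

The standard state is the remaining choice. For the harmonic treatment, the calculation arrives at a barrier of 28.2 kcal/mol at ωB97M-V/def2-TZVP//B3LYP-D3(BJ)/def2-SVP in the gas phase, in free energy (harmonic, 1 M), above the separated molecules. For the low modes after Grimme, the corresponding entry is a barrier of 29.6 kcal/mol at ωB97M-V/def2-TZVP//B3LYP-D3(BJ)/def2-SVP in the gas phase, in free energy (low modes after Grimme, 1 M), above the separated molecules.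

Now the end of the path. The step has a -67.4 kcal/mol reaction energy at ωB97M-V/def2-TZVP//B3LYP-D3(BJ)/def2-SVP in the gas phase, in electronic energy, between the minima at the two ends of the path. The calculation also gives a -64.7 kcal/mol reaction energy at B3LYP-D3(BJ)/def2-SVP in the gas phase, in electronic energy, between the minima at the two ends of the path.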